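Bonds made and bonds broken, by atom label, come straight from the drawing: `C[C:2](C#N)=[N+:1]=[N-:4].N#C[C:5]#[CH:8]>>C[C@@:2]1(C#N)[N:1]=[N:4][C:5](C#N)=[CH:8]1`. As drawn, from left to right, this step is a 1,3-dipolar cycloaddition of a diazo compound to an alkyne. Two bonds have to be made, C2-C8 and N4-C5, and no bond has to be broken outright. On the left stands the diazo compound `C[C:2](C#N)=[N+:1]=[N-:4]`. Its C2 carries a methyl group and a cyano group and is double-bonded to N1, the central nitrogen with the formal plus charge, while N4 at the end of the chain has the formal minus charge. Its partner is the terminal alkyne `[CH:8]#[C:5]C#N`: C5 bears a cyano group, C8 bears a hydrogen, and a triple bond joins these two carbons. On the right stands one neutral molecule, `C[C@:2]1(C#N)[CH:8]=[C:5](C#N)[N:4]=[N:1]1`, with a ring of five atoms in the order C2, N1, N4, C5, C8. C2-N1 drops to a single bond. C8-C5 drops to a double bond. In the ring, C8 with its hydrogen is bonded to C2, and C5 with its cyano group is bonded to N4. C2 now holds four different groups: methyl, cyano, N1 and C8.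

The comparison is of electronic energies in the gas phase; only the level of the energy changes: the geometries are those of B3LYP-D3(BJ)/def2-SVP; each reaction energy is taken between the separate, relaxed molecules of the two sides. For this step the calculation gives a reaction energy of -37.3 kcal/mol at B3LYP/def2-SVP and of -43.2 kcal/mol at B3LYP-D3(BJ)/def2-SVP; the shift is -5.9 kcal/mol. For this class (479 counted steps), the median shift is -7.3 kcal/mol and eight of ten fall between -9.5 kcal/mol and -5.5 kcal/mol; this step, one of those counted, lies inside that span. On a further step of the class, its reaction energy at B3LYP/def2-SVP less 7.3 kcal/mol stands for the one at B3LYP-D3(BJ)/def2-SVP; the margin is 2.2 kcal/mol, that span's farthest reach from its median; what the margin covers is the shift's spread among the counted steps, not the error of either level. Applied to this step, the rule turns -37.3 kcal/mol into -44.6 kcal/mol (less 7.3 kcal/mol); at B3LYP-D3(BJ)/def2-SVP the calculation gives -43.2 kcal/mol, a gap of 1.4 kcal/mol, inside the margin.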